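`C[C@@H:8]([C:4]#N)[C@@H:6](N)[C:3](=O)O`

Notes to self on this one. On C6 sit an amino group, a hydrogen and the carboxylic acid carbon C3; on the neighbouring C8 sit a methyl group, a hydrogen and the cyano carbon C4. The step as drawn: `C[C@@H:8]([C:4]#N)[C@@H:6](N)[C:3](=O)O>>C/[CH:8]=[CH:6]/N.N#[C:4][C:3](=O)O`. The steps of its class are taken from two public data sets and computed anew: those in which the same pattern of bonds between the same elements forms, breaks and changes in order.

So the reactant `C[C@@H:8]([C:4]#N)[C@@H:6](N)[C:3](=O)O` is an amino acid with the cyano group on its side chain, and C6 and C8 are both stereocentres as drawn. All four reacting atoms are carbon: two saturated ones joined by the C6-C8 single bond, the carbonyl carbon C3 of the acid, and the nitrile carbon C4. C3 carries its carbonyl oxygen and its hydroxyl group, and C4 carries its triple bond to nitrogen; these stay as they are on both sides of the arrow. No hydrogen changes place as drawn either.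

Two bonds break. C6-C3 breaks and the acid group leaves C6; C8-C4 breaks and the cyano group leaves C8. One bond forms: C3-C4 forms between the two carbons that have left, so the acid carbon and the nitrile carbon end up in one molecule. C6-C8 rises to a double bond.

What is new on the right: `N#[C:4][C:3](=O)O`, cyanoformic acid, where C3 bears C4 in the place of C6; and `C/[CH:8]=[CH:6]/N`, an enamine with its new double bond between C6 and C8, the amino group on C6 and the methyl group on C8 trans across it as drawn. At the saddle point the reacting atoms form a ring of four atoms, running C3, C4, C8, C6.

On geometries from B3LYP-D3(BJ)/def2-SVP throughout: electronic energies in the gas phase, with barriers from the minimum at the reactant end of the path. From M06-2X/def2-TZVP to ωB97M-V/def2-TZVP this step's barrier goes from 98.1 kcal/mol to 97.2 kcal/mol: by -0.9 kcal/mol. The 413 steps of its class computed alike show +0.6 kcal/mol in the median for that change, eight of ten between -0.9 kcal/mol and +1.7 kcal/mol: this step lies at the lower edge of that span. Add the class's median to a barrier at M06-2X/def2-TZVP: in eight of ten or more of these steps the sum lay within 1.5 kcal/mol of the barrier at ωB97M-V/def2-TZVP; on a next step of the class allow for as much. For this step too the sum came within the allowance: 98.7 kcal/mol, 1.5 kcal/mol from its barrier at ωB97M-V/def2-TZVP; taken as it is, the barrier at M06-2X/def2-TZVP misses that at ωB97M-V/def2-TZVP by 0.9 kcal/mol; this step is one of the 413 steps counted.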